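Which bonds change in this step, and where does the step stand in its class? The left side is `O=[C:2]1[O:8][C@@H:3]2[CH:7]=[CH:9][C@@:6]1(F)[CH:5]=[C:10]2C1CC1`: fluorine sits on C6, and a cyclopropyl group sits on C10, the ring neighbour of C3. The right side is `O=[C:2]=[O:8]` beside `F[c:6]1[cH:9][cH:7][cH:3][c:10](C2CC2)[cH:5]1`. As drawn, from left to right, this step is a retro-Diels-Alder loss of carbon dioxide from the bicyclic adduct of a 2-pyrone and an alkyne.

The reactant is a bicycle with C3 and C6 as its bridgeheads. Three bridges join them: C2 with O8, C7 with C9, and C5 with C10. C6 is bonded to C2, C5, C9 and fluorine, and it bears no hydrogen. C3 is bonded to O8, C7, C10 and one hydrogen. C2 is the ester carbon, double-bonded to an unlabelled oxygen and single-bonded to O8 and C6. The two all-carbon bridges belong to a six-membered carbon ring with two double bonds, C9-C7 and C5-C10. On the product side, C6-C2 and C3-O8 are gone. No pair of atoms unbonded on the left is bonded on the right. O8-C2 rises to a double bond, and C2 ends as the central carbon of carbon dioxide. The carbon ring on the right is a benzene ring. On it, C6 holds fluorine, C10 holds the cyclopropyl group, C5 lies between those two carbons, and C3, C5, C7 and C9 hold one hydrogen each.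

One set of geometries, optimised at B3LYP-D3(BJ)/def2-SVP, serves both levels; a reaction energy is the difference between the separate, relaxed molecules of the two sides; all energies are electronic energies in the gas phase. The reaction energy of this step is -50.9 kcal/mol at B3LYP-D3(BJ)/def2-SVP, -46.7 kcal/mol at ωB97M-V/def2-TZVP: the reaction energy shifts by +4.2 kcal/mol. Among the 367 steps counted for this class, the median shift is +3.6 kcal/mol, with eight of ten between +3.0 kcal/mol and +4.4 kcal/mol; among those counted, this step lies inside that span. On a further step of the class, the estimate of the reaction energy at ωB97M-V/def2-TZVP is the value at B3LYP-D3(BJ)/def2-SVP plus 3.6 kcal/mol, usually to within 0.8 kcal/mol (how far the span above reaches from its median); the margin is on the shift between the two levels alone, not on how accurate either level is. For this step the rule yields -50.9 kcal/mol plus 3.6 kcal/mol, that is -47.3 kcal/mol; the calculation at ωB97M-V/def2-TZVP has -46.7 kcal/mol; the difference, 0.6 kcal/mol, is inside the margin.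

How often such an estimate holds was counted on some computed cases of the class; for further cases it may hold less often.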